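`C=C[C:4]#[N+:7][O-:5].C[C:3](c1ncco1)=[O:9]`

The single change between the two reactions lies on C3 of the ketone: one member carries an oxazol-2-yl ring there, `C[C:3](=[O:9])c1ncco1`, and the other a difluoromethyl group, `C[C:3](=[O:9])C(F)F`. Both members share the methyl group on C3 and the other partner, `C=C[C:4]#[N+:7][O-:5]`. Drawn in full, the oxazol-2-yl member runs `C=C[C:4]#[N+:7][O-:5].C[C:3](c1ncco1)=[O:9]>>C=C[C:4]1=[N:7][O:5][C@@:3](C)(c2ncco2)[O:9]1` and the difluoromethyl member runs `C=C[C:4]#[N+:7][O-:5].C[C:3](C(F)F)=[O:9]>>C=C[C:4]1=[N:7][O:5][C@@:3](C)(C(F)F)[O:9]1`.

In each reaction, two bonds form, C4-O9 and O5-C3, and O9-C3 drops to a single bond. A ring of five atoms closes, made up of C3, O9, C4, N7 and O5. In the product, C3 bears four single bonds, to the methyl group, the varied group, O5 and O9, while C4 keeps its vinyl group and has a double bond to N7. The varied group sits directly on C3, an atom that gains a bond. C3 is in turn bonded to O9, the atom that takes up C4 in the other new bond.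

What does the exchange on C3 do to the barrier? How do the two new bonds stand against each other at the transition state? What charge does O9 carry, and where does each reaction end?

Here the level is ωB97M-V/def2-TZVP//B3LYP-D3(BJ)/def2-SVP in the gas phase, energies are told in electronic energy and a barrier is measured from the separated molecules, save where something else is named. For the barrier, going from the oxazol-2-yl member to the difluoromethyl member lowers the barrier in electronic energy above the separated molecules at ωB97M-V/def2-TZVP//B3LYP-D3(BJ)/def2-SVP in the gas phase by 2.4 kcal/mol, from 11.2 kcal/mol to 8.8 kcal/mol.

The two transition states come next, and by bond order is meant the Wiberg bond order in the IAO basis, by charge the IAO charge, at B3LYP-D3(BJ)/def2-SVP. The group stands on C3. The bond to ask about next is O5-C3, and then C4-O9. How do these two compare in the difluoromethyl member? O5-C3 and C4-O9 are about equally far along at the transition state of the difluoromethyl member. Set side by side, the two members are about the same in the mean share of their change in bond order that the two forming bonds have made, the charge on C4, the charge on O5, the charge on C3 and the synchronicity, all at the transition state. As for the position on the path, the transition state is early in both members.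

The charge on O9 is a separate item, on the atom shared by C4-O9 and O9-C3. The optimised structures have O9 with a charge of -0.42 e at the transition state of the oxazol-2-yl member and O9 with a charge of -0.44 e at the transition state of the difluoromethyl member.

Where does each reaction end? The reaction energy in electronic energy between the separate, relaxed molecules of the two sides at ωB97M-V/def2-TZVP//B3LYP-D3(BJ)/def2-SVP in the gas phase for the difluoromethyl member, -43.2 kcal/mol, is lower than that for the oxazol-2-yl member, -38.4 kcal/mol. Last comes the barrier at the level of the geometries: the barrier in electronic energy above the separated molecules at B3LYP-D3(BJ)/def2-SVP in the gas phase for the difluoromethyl member, 6.6 kcal/mol, is lower than that for the oxazol-2-yl member, 8.1 kcal/mol.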